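`O=C(C(F)(F)F)[C:5]#[N+:9][S-:8].N#CC[N:1]=[CH2:6]`

On the drawing, a trifluoroacetyl group sits on C5 and a cyanomethyl group sits on N1: `O=C(C(F)(F)F)[C:5]#[N+:9][S-:8].N#CC[N:1]=[CH2:6]>>N#CC[N:1]1[S:8][N:9]=[C:5](C(=O)C(F)(F)F)[CH2:6]1`. As drawn, from left to right, this step is a 1,3-dipolar cycloaddition of a nitrile sulfide to an imine. This way round is one of two ways in which these two partners could add; calculation alone does not settle which way such partners take in an experiment.

Left-hand partner, `O=C([C:5]#[N+:9][S-:8])C(F)(F)F`: an open chain in which C5 carries the acyl group and is triple-bonded to N9, and S8 hangs on N9 as a terminal atom. Mind the formal charges here: plus on N9, minus on S8. Right-hand partner, `[CH2:6]=[N:1]CC#N`: C6 is a methylene end, double-bonded to N1, and the methylene of the cyanomethyl chain stands between N1 and the cyano group. The product, `N#CC[N:1]1[CH2:6][C:5](C(=O)C(F)(F)F)=[N:9][S:8]1`, carries no formal charges and holds a five-membered ring of one sulfur, two nitrogens and two carbons. Note to self on the new bonds: C5-C6 forms between the two carbons, and S8-N1 forms between the sulfur and the imine nitrogen. Nothing is cut outright as drawn. C5-N9 is triple on the left and double in the product, and C6-N1 drops to a single bond. In the ring, S8 has two neighbours, N9 and N1, while N1 has three single bonds, to S8, C6 and the chain. C5 bears the acyl group as a ring carbon.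

Reaction energies are differences between the separate, relaxed molecules of the two sides; the two levels differ in how the energy is computed, not in the structures: the geometries are those of B3LYP-D3(BJ)/def2-SVP; the comparison is of electronic energies in the gas phase. This step's reaction energy is -40.7 kcal/mol at M06-2X/def2-TZVP and -45.9 kcal/mol at ωB97M-V/def2-TZVP: a shift of -5.2 kcal/mol. For this class (71 counted steps), shifts run from -5.2 kcal/mol to -3.7 kcal/mol in eight cases of ten, with a median of -4.5 kcal/mol; not among those counted, this step lies at the lower end of that span. On a further step of the class, the reaction energy at ωB97M-V/def2-TZVP is estimated as the one at M06-2X/def2-TZVP less 4.5 kcal/mol, allowing 0.8 kcal/mol (how far that span reaches from its median); it is the shift's spread that the margin measures: how near either level comes to the true value is another matter. This step by the rule: -40.7 kcal/mol less 4.5 kcal/mol comes to -45.2 kcal/mol, where ωB97M-V/def2-TZVP gives -45.9 kcal/mol; the two values lie 0.7 kcal/mol apart, inside the margin; if the 4.5 kcal/mol is left out, the gap comes to 5.2 kcal/mol.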